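Two molecules stand at the start of this case, and each has one group beside its reacting atoms. In `c1ccc([C:5]#[N+:7][S-:4])cc1` a phenyl ring sits on C5, C5 is joined to N7 by a triple bond, and N7 is joined to S4; the formal charges are plus on N7 and minus on S4. The two ends of this three-atom chain are C5 and S4. In `C=CC[CH:8]=[CH2:2]` the reacting double bond is C8-C2. An allyl group sits on C8, and C2 is a bare methylene end. The allyl group keeps its own double bond, drawn alike in both products.

The chain and the double bond can meet in two orientations. One path goes by the name substituted carbon at carbon: `c1ccc([C:5]#[N+:7][S-:4])cc1.C=CC[CH:8]=[CH2:2]>>C=CC[C@H:8]1[C:5](c2ccccc2)=[N:7][S:4][CH2:2]1`. Here C5-C8 and S4-C2 form, and the allyl-bearing C8 ends up bonded to the phenyl-bearing C5 in `C=CC[C@@H]1CSN=C1c1ccccc1`. The other path goes by the name substituted carbon at sulfur: `c1ccc([C:5]#[N+:7][S-:4])cc1.C=CC[CH:8]=[CH2:2]>>C=CC[C@@H:8]1[S:4][N:7]=[C:5](c2ccccc2)[CH2:2]1`. Here C5-C2 and S4-C8 form, and C8 ends up bonded to S4 in `C=CC[C@H:8]1[CH2:2][C:5](c2ccccc2)=[N:7][S:4]1`. Both products hold a five-membered ring of three carbons, one nitrogen and one sulfur. On both paths the bond between C5 and N7 is drawn triple in the reactant and double in the product, and C8-C2 drops to a single bond.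

The forecaster judged that the allyl group would be electronically mild. It reasoned that the largest frontier-orbital coefficient of the alkene would sit on C2. It argued that C5 would be the terminus whose orbital amplitude would matter most. The forecaster reasoned that pairing C5 with C2 would bring the large lobes together and that the long sulfur-carbon bond would then go to C8. The forecaster thought that the carbon-carbon bond would be the shorter one at the transition state, and that an allyl group on C8 would press against the phenyl ring on C5. The forecaster argued that the sulfur end would tolerate a substituent. The forecaster expected that the substituted carbon at sulfur path would have the lower barrier.

The level is ωB97M-V/def2-TZVP//B3LYP-D3(BJ)/def2-SVP in the gas phase, the energies are given in electronic energy and a barrier is counted from the separated molecules, unless something else is named. The blind forecast that the substituted carbon at sulfur path would have the lower barrier does not hold: the barrier in electronic energy above the separated molecules at ωB97M-V/def2-TZVP//B3LYP-D3(BJ)/def2-SVP in the gas phase on the substituted carbon at carbon path, 9.4 kcal/mol, and that on the substituted carbon at sulfur path, 9.4 kcal/mol, are about the same.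

Next come the forming bonds at each saddle point. The bond orders are of Wiberg's kind, in the IAO basis, at B3LYP-D3(BJ)/def2-SVP. Start with the substituted carbon at carbon path, whose forming bonds are C5-C8 and S4-C2. C5-C8 stands at 29% of its change in bond order at the transition state of the substituted carbon at carbon path, and S4-C2 stands at 28% of its change in bond order. At the transition state of the substituted carbon at carbon path, C5-C8 and S4-C2 are about equally far along. On average the two forming bonds stand at 28% of their change in bond order at the transition state of the substituted carbon at carbon path, with a synchronicity of 0.99 at the transition state of the substituted carbon at carbon path.

The substituted carbon at sulfur path has C5-C2 and S4-C8 as its forming bonds. C5-C2 stands at 28% of its change in bond order at the transition state of the substituted carbon at sulfur path, and S4-C8 stands at 24% of its change in bond order. On average the two forming bonds stand at 26% of their change in bond order, with a synchronicity of 0.92 at the transition state of the substituted carbon at sulfur path.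

How far apart do the two barriers lie? The barrier in electronic energy above the separated molecules at ωB97M-V/def2-TZVP//B3LYP-D3(BJ)/def2-SVP in the gas phase of the substituted carbon at sulfur path and that of the substituted carbon at carbon path lie 0.0 kcal/mol apart, which counts as about the same. For the choice between the two paths, the substituted carbon at sulfur path and the substituted carbon at carbon path lie too close to name a winner.

What sets the two saddle points apart in terms of their bonds? Mean progress is one measure. The mean share of their change in bond order that the two forming bonds have made at the transition state of the substituted carbon at carbon path, 28%, and that at the transition state of the substituted carbon at sulfur path, 26%, are about the same. The balance between the two forming bonds is the other. The synchronicity at the transition state of the substituted carbon at carbon path, 0.99, is larger than that at the transition state of the substituted carbon at sulfur path, 0.92. The place of each saddle point along its path is a separate question, and here the transition state is early in both paths.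

The two rings can also be set side by side as products. The reaction energy in electronic energy between the separate, relaxed molecules of the two sides at ωB97M-V/def2-TZVP//B3LYP-D3(BJ)/def2-SVP in the gas phase on the substituted carbon at carbon path, -52.8 kcal/mol, is higher than that on the substituted carbon at sulfur path, -54.1 kcal/mol. The geometry's own level offers a second view of the two barriers: the barrier in electronic energy above the separated molecules at B3LYP-D3(BJ)/def2-SVP in the gas phase on the substituted carbon at carbon path, 4.9 kcal/mol, and that on the substituted carbon at sulfur path, 4.7 kcal/mol, are about the same.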